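`n1(C2CCOCC2)nccc1-c1cc(-c2cc(N3[C@@H](C)[CH2:4][N:2]([C:1]([CH2:3]O)=[O:6])[CH2:5][C@H]3C)ccc2)n2c1c(ncn2)N`

A: Start with the groups on the bond: C1 carries O6 and a hydroxymethyl arm through C3, and N2 carries the ring methylenes C4 and C5.

B: Here is the whole molecule: `n1(C2CCOCC2)nccc1-c1cc(-c2cc(N3[C@@H](C)[CH2:4][N:2]([C:1]([CH2:3]O)=[O:6])[CH2:5][C@H]3C)ccc2)n2c1c(ncn2)N`.

A: Past C4 and C5, the piperazine ring has a methyl-bearing carbon on each side, and then the far nitrogen with its benzene ring. That benzene ring leads to a fused heteroaromatic system, which bears an amino group and a pyrazole ring capped by an oxane ring.

B: What moves here?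

A: The step is a turn around the bond from carbon to nitrogen in a tertiary amide.

B: Whose numbers are we reading?

A: Behind energies and structures stands OrbMol v2 (a neural network potential).

B: Which ring methylene faces O6, and does that change?

A: C4 and C5 trade places: C4 is on the side of O6 at the outset, C5 at the finish.

B: How do the torsions run?

A: The dihedral angle O6-C1-N2-C5 passes from about 165° at the outset to 68° at the top and to about -10° at the finish. The torsion angle O6-C1-N2-C4 moves from about 15° at the outset to -62° at the top and to about -165° at the finish.

B: Where do the methylenes sit at the top?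

A: At the top C4 and C5 straddle the carbonyl plane and lean toward O6.

B: Does the bond itself stretch, and does N2 keep its shape?

A: C1-N2 is 1.35 Å at the outset, 1.43 Å at the top and 1.35 Å at the finish. The angle sum at N2 reads about 340° at the top, against 354° at the outset and 355° at the finish.

B: What happens on the carbonyl side?

A: C1-O6 moves from 1.23 Å at the outset to 1.21 Å at the top and to 1.22 Å at the finish. C1-C3 is 1.52 Å at the outset, 1.50 Å at the top and 1.53 Å at the finish.

B: What level stands behind those numbers?

A: The potential mimics ωB97M-V in def2-TZVPD.

B: And the energies?

A: Values are gas-phase electronic energy, counted from the first minimum.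

B: The turn crosses a 19.4 kcal/mol barrier.

A: The barrier rests on one initial conformer.

B: Do the two ends differ?

A: End minus start is 0.1 kcal/mol, too little to call one the lower.

B: Is this the only path for the turn?

A: Just one of the two ways over the top was computed.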